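How can one saddle point have several barriers, and which of them is the barrier?

Take a single step and begin with its bonds: `CO/C=C/[CH:2]=[CH:3]\[CH:8]=[CH:4]/[CH2:1]C(F)(F)F>>CO/C=C/[CH2:2]/[CH:3]=[CH:8]\[CH:4]=[CH:1]\C(F)(F)F`. The H1-C2 bond forms and the H1-C1 bond breaks. C1 carries the trifluoromethyl group and gives up one of its hydrogens, H1. C2 stands at the other end of the chain C1, C4, C8, C3, C2, and it is joined to the vinyl unit that bears the methoxy group. Along the chain, C1-C4 and C8-C3 each rise to a double bond, while C4-C8 and C3-C2 each drop to a single bond.

The step drawn here, read from left to right, is a [1,5]-sigmatropic hydrogen shift.

Now your question can be split into smaller ones. How high does the saddle point stand? From which starting point is that height counted? What becomes of the number when the level of theory changes on the same geometries, and what becomes of it when a continuum surrounds the molecule?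

Let us fix the terms: unless something else is named, an energy here is an electronic energy at ωB97M-V/def2-TZVP on geometries from B3LYP-D3(BJ)/def2-SVP in the gas phase, and a barrier is counted from the reactant at its lowest located minimum. On those terms, this saddle point has a 43.8 kcal/mol barrier in electronic energy above the reactant at its lowest located minimum at ωB97M-V/def2-TZVP//B3LYP-D3(BJ)/def2-SVP in the gas phase.

Take the starting point next. The path has a reactant end of its own, and the minimum there is a second place to start the count. From that zero, the same saddle point has a 39.2 kcal/mol barrier in electronic energy above the minimum at the reactant end of the path at ωB97M-V/def2-TZVP//B3LYP-D3(BJ)/def2-SVP in the gas phase.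

Now hold the structures still and change the level. With the saddle point and the minima on both sides kept as optimised at B3LYP-D3(BJ)/def2-SVP, the barrier in electronic energy above the reactant at its lowest located minimum in the gas phase comes to 42.0 kcal/mol at B3LYP-D3(BJ)/def2-SVP, 44.1 kcal/mol at M06-2X/6-311+G(d,p), 40.8 kcal/mol at PBE0-D3(BJ)/def2-TZVP, 44.0 kcal/mol at ωB97X-D/def2-TZVP and 43.8 kcal/mol at ωB97M-V/def2-TZVP.

Each of these levels can also be set against the level of the geometries, one at a time. Going from B3LYP-D3(BJ)/def2-SVP to M06-2X/6-311+G(d,p)//B3LYP-D3(BJ)/def2-SVP, in electronic energy in the gas phase, raises the barrier, counted from the reactant at its lowest located minimum, by 2.1 kcal/mol. Next, going from B3LYP-D3(BJ)/def2-SVP to ωB97X-D/def2-TZVP//B3LYP-D3(BJ)/def2-SVP, in electronic energy in the gas phase, raises the barrier, counted from the reactant at its lowest located minimum, by 2.0 kcal/mol. Then, going from B3LYP-D3(BJ)/def2-SVP to PBE0-D3(BJ)/def2-TZVP//B3LYP-D3(BJ)/def2-SVP, in electronic energy in the gas phase, lowers the barrier, counted from the reactant at its lowest located minimum, by 1.2 kcal/mol.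

The medium comes last, with two solvents and two continuum models for each. Going from the gas phase to a conductor-like polarizable continuum model of acetonitrile at B3LYP-D3(BJ)/def2-SVP, in electronic energy, raises the barrier, counted from the reactant at its lowest located minimum, by 1.5 kcal/mol. Alongside that, going from the gas phase to the SMD (solvation model based on density) continuum model of acetonitrile at B3LYP-D3(BJ)/def2-SVP, in electronic energy, raises the barrier, counted from the reactant at its lowest located minimum, by 1.9 kcal/mol. For the other solvent, going from the gas phase to a conductor-like polarizable continuum model of toluene at B3LYP-D3(BJ)/def2-SVP, in electronic energy, moves the barrier, counted from the reactant at its lowest located minimum, by 0.8 kcal/mol, which counts as about the same. Beside it, going from the gas phase to the SMD (solvation model based on density) continuum model of toluene at B3LYP-D3(BJ)/def2-SVP, in electronic energy, moves the barrier, counted from the reactant at its lowest located minimum, by 0.8 kcal/mol, which counts as about the same.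

And where does the step lead?

The step has a reaction energy of 5.3 kcal/mol in electronic energy between the minima at the two ends of the path at B3LYP-D3(BJ)/def2-SVP in the gas phase. The path also has a reaction energy of 3.6 kcal/mol in electronic energy between the minima at the two ends of the path at ωB97M-V/def2-TZVP//B3LYP-D3(BJ)/def2-SVP in the gas phase.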